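What has to happen to the bonds in `CCOc1ccccc1-[c:2]1[n:9][n:1][n:5](C)[n:3]1>>CCOc1ccccc1[C:2]#[N+:3][N-:5]C.[N:9]#[N:1]`, and how high is the barrier for it?

Let us begin with the bonds that have to be broken and made. Two bonds break, C2-N9 and N5-N1, and no bond forms between atoms that were unbonded in the reactant. The other two changes lie in bonds that survive: C2-N3 rises to a triple bond, and N1-N9 rises to a triple bond.

To see how that comes about, take the reactant `CCOc1ccccc1-[c:2]1[n:9][n:1][n:5](C)[n:3]1` and walk round its ring. The ring is a tetrazole with five atoms: C2, N9, N1, N5 and N3, with N3 bonded back to C2. C2 is the one carbon of the ring and carries the benzene ring, whose ethoxy group stands ortho to that attachment. N5 carries the methyl group. Both breaking bonds are ring bonds, so cutting them opens the ring at two places and leaves two fragments.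

One fragment is the pair N1 and N9, which leaves as `N#N`. The other fragment is the chain of C2, N3 and N5, drawn as `CCOc1ccccc1[C:2]#[N+:3][N-:5]C`, a nitrile imine. In that chain N3 bears a formal plus charge and N5 a formal minus charge, and the reactant as drawn has no formal charges at all. N3 and N5 are bonded in both structures. The methyl group stays on N5, and the aryl group stays on C2. The ethoxy group plays no part in the list of changing bonds.

So the drawing tells us what changes. The next question is how high the saddle point between these structures stands.

Energies are electronic, at B3LYP-D3(BJ)/def2-SVP; the barrier is counted from the minimum at the reactant end of the path; each number in a solvent rests on single points at the gas-phase geometries and is set against the gas phase; 0.5 kcal/mol or less counts as about the same.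

For the step as drawn, the calculation finds a barrier of 41.5 kcal/mol in the gas phase.

Acetonitrile raises the barrier by 3.4 kcal/mol in the conductor-like model and raises it by 4.3 kcal/mol in SMD.

Toluene raises the barrier by 1.9 kcal/mol in the conductor-like model and raises it by 2.6 kcal/mol in SMD.

In the conductor-like model the barrier comes out 1.5 kcal/mol higher in acetonitrile than in toluene.

Charges are IAO charges.

The labelled atoms are the ring atoms of the tetrazole as drawn, C2, N9, N1, N5 and N3, and at them C2-N9 and N5-N1 break and C2-N3 and N1-N9 rise to triple bonds.

The labelled atoms bear 0.45 e less charge, whatever its sign, at the transition state than at the reactant end of the path.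

In every 100 steps computed alike whose labelled atoms bear over 0.10 e less charge, signs aside, at the transition state, acetonitrile in the conductor-like model lowers the barrier in 31, raises it in 34 and leaves it about the same in 35: this step belongs to the 34 with the higher barrier; in SMD acetonitrile raises this step's barrier.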